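In the reaction as drawn, `Fc1c(F)c(cc(O[C@H]2C[C@H](OC)C2)c1)-c1cc2c(cc1)O[C@@H]([C@H]1[CH:7]C1)CC2.C([CH:4]=[CH2:3])#N>>c1(F)c(c(-c2ccc3c(c2)CC[C@H]([C@H]2[C@H:7](C2)[CH2:3][CH:4]C#N)O3)cc(c1)O[C@H]1C[C@H](OC)C1)F`, the substrate carries its odd electron on C7, a carbon of a three-membered ring. One ring neighbour of C7 is a methylene carbon, and the other bears the fused oxygen ring system, with the fluorinated aryl ether several bonds beyond it. In the acrylonitrile, C3 is the unsubstituted methylene end of the double bond and C4 bears the cyano group. Between the two sides C7-C3 forms and C3-C4 falls to a single bond, and the product carries its odd electron on C4, next to the cyano group.

The change drawn is an attack of a carbon radical on an alkene that bears an acceptor group.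

From these structures the attacking carbon should be unusually reactive. The forecaster reasoned that a bent centre with high s character leaves the odd electron without relief, and it argued that the new bond would be short and strong. The forecaster thought that a mildly nucleophilic radical meeting an alkene with a lowered acceptor orbital would gain some charge-transfer help. A strongly exothermic, polar-matched step should have an early transition state with a long forming bond. The forecaster reasoned that the attraction between the partners would be partly lost at the attack geometry, and it expected that loss to add to the barrier.

Geometries and energies are those of OrbMol v2, a neural network potential. From here on, the measure is gas-phase electronic energy, from the complex of both partners.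

The optimised transition state has C7-C3 at 2.39 Å at the transition state. The forecast of 2.37 Å for C7-C3 was 0.02 Å too short. The product side has C7-C3 of length 1.53 Å at the product end of the path. For the alkene bond, the calculation gives C3-C4 measuring 1.33 Å at the path's start, C3-C4 at 1.35 Å in the transition state and C3-C4 at 1.49 Å at the end of the path.

How high is the climb to this saddle point? The step has a barrier of 2.5 kcal/mol. The blind guess of 4.0 kcal/mol for the barrier ended up 1.5 kcal/mol too high. Where does the step come out? The energy balance is a reaction energy of -38.0 kcal/mol from the first minimum to the last. One conformer and arrangement of the partners was followed, and a lower one may exist. The potential approximates ωB97M-V in def2-TZVPD.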